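The drawn structures come first: `Cc1c(Cc2ccc(C(F)(F)F)nc2)c[nH]c1C(=O)N[C@@H]1COC[C@@H]1[OH:5].Cn1cc[n+:6]([C:9](C)=O)c1.CC(=O)[O-:3]>>Cc1c(Cc2ccc(C(F)(F)F)nc2)c[nH]c1C(=O)N[C@@H]1COC[C@@H]1[O:5][C:9](C)=O.CC(=O)[OH:3].Cn1cc[n:6]c1`.

What do they show? The substrate carries O5 and H5 in its hydroxyl group. The acetyl methylimidazolium has its acetyl carbon C9 bonded to the ring nitrogen N6, and the positive charge is drawn on N6. The acetate has its negative charge on O3. Across the arrow, O5-C9 forms and H5-O3 forms, while C9-N6 breaks and O5-H5 breaks. The right side shows the acetyl group on O5, with acetic acid and neutral methylimidazole beside it. The step is an acyl transfer from an acyl imidazolium ion to an alcohol, with a carboxylate taking the proton.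

How high should the barrier be? The forecaster was given the structures, the bonds that change, the method and what was asked, but no number. The forecaster judged the acetyl group on the cationic ring to be very electrophilic and neutral methylimidazole to be an excellent leaving group. The forecaster reasoned that the reactants would be a tightly bound ion pair in the gas phase. Acetate should be held by strong electrostatic attraction to the cation and by a contact with the hydroxyl group. The forecaster argued that this binding must be partly given up as the oxygen approaches C9, and that C9 must pyramidalise. The forecaster concluded that these costs would give the barrier its height.

Where should H5 stand at the saddle point? The forecaster thought that a bare carboxylate in the gas phase would be a strong base. It reasoned that an alcohol would be a weaker acid than acetic acid, so that proton transfer should become favourable only as O5 bonds to C9. The forecaster expected the oxygen attack and the proton removal to assist each other. H5 was expected to be advanced toward acetate, though not completely transferred. The forecaster pictured H5 somewhat closer to O3 than to O5, with O5-H5 clearly stretched and H5-O3 slightly longer than a normal hydroxyl bond.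

How high does the barrier lie, then? Behind structures and energies stands OrbMol v2 (a neural network potential). The potential mimics ωB97M-V with def2-TZVPD. Electronic energies were corrected by a small network trained on similar steps at the potential's target DFT level. Gas-phase electronic energy is meant, measured from the reactant-side minimum; in that minimum the molecules form one complex. For this step the calculation finds a 13.0 kcal/mol barrier. The blind guess of 13.0 kcal/mol for the barrier was right to the printed digit. The step also has an energy change of -11.7 kcal/mol between the path's two minima, the products staying together as one complex. The start is one located arrangement of the partners, in one conformer, which need not be the lowest.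

What does the saddle point look like around C9? Bond orders are of Wiberg's kind, computed with GFN2-xTB. The transition state carries O5-C9 with a bond order of 0.36 in the transition structure and C9-N6 with a bond order of 0.82. On the oxygen side, the computed structures have O5-C9 measuring 1.94 Å at the saddle and O5-C9 measuring 1.37 Å at the end of the path. On the nitrogen side, they have a C9-N6 distance of 1.45 Å at the reactant end and C9-N6 measuring 1.52 Å at the transition state.

That leaves the proton. The optimised saddle point has O5-H5 with a bond order of 0.22 and H5-O3 with a bond order of 0.61. Toward O3, the computation returns H5-O3 of length 0.98 Å at the product end and H5-O3 measuring 1.07 Å at the saddle point. The forecast of 1.12 Å for H5-O3 lay 0.05 Å too long. Toward O5, the computed structures show O5-H5 measuring 0.99 Å in the path's first minimum and O5-H5 measuring 1.39 Å at the saddle point. The forecast of 1.32 Å for O5-H5 turned out 0.07 Å too short. The electronic energies contain no zero-point energy, while a hydrogen moves in this step. Not drawn is a hydrogen bond at the start, from a hydrogen on nitrogen of the substrate that stays on its atom to O3. The path ends with the imidazole off the carbon, and a shallow adduct in between cannot be ruled out at the reference level.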